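`C[C@:7]12[C@@H](C(F)(F)F)[C@H](C=O)[C@H:2]([CH:3]=[N:1]1)[N:8]=[N:4]2>>C[C:7]1=[N:1][CH:3]=[CH:2][C@@H](C=O)[C@@H]1C(F)(F)F.[N:8]#[N:4]`

`CC[C@H]1[C@H](C=O)[C@@H:2]2[CH:3]=[N:1][C@@:7]1(C)[N:4]=[N:8]2>>CC[C@H]1[C@H](C=O)[CH:2]=[CH:3][N:1]=[C:7]1C.[N:8]#[N:4]`

Taken from left to right as drawn, each of the two reactions is a retro-Diels-Alder loss of dinitrogen from the bridged adduct of an azine and an alkene or allene.

The single change between the two structures is one group: the trifluoromethyl member carries a trifluoromethyl group on the ring carbon where the ethyl member carries an ethyl group. On the left-hand side of each reaction stands one bridged bicycle. Its bridgehead atoms C2 and C7 are linked by three two-atom bridges: the pair C3 and N1, the pair N4 and N8, and a saturated two-carbon bridge that holds the formyl group and the changed group. C7 also bears a methyl group. On the right-hand side stand two molecules: a six-membered ring made of C7, N1, C3, C2 and the two carbons of the saturated bridge, and dinitrogen, made of N4 and N8. The single bonds C7-N4 and N8-C2 are lost. C7-N1 rises to a double bond, C2-C3 rises to a double bond, and C3-N1 drops to a single bond. N4-N8 is drawn double on the left-hand side and triple on the right-hand side. In both members the changed group sits on the carbon bonded to C7, next to an atom whose bonds change. That carbon is separated from C2 by the carbon carrying the formyl group. On the right-hand side the group keeps this place, on the ring carbon next to C7, which is now doubly bonded to N1.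

Both reaction energies are defined alike: the difference between the separate, relaxed molecules of the two sides, with the left-hand side subtracted; the four reaction energies are electronic energies, computed for the gas phase; which member has the lower, that is the more negative, reaction energy is said only for differences above 1.0 kcal/mol; the four numbers rest on the structures optimised at B3LYP-D3(BJ)/def2-SVP.

At B3LYP-D3(BJ)/def2-SVP the trifluoromethyl member shows a reaction energy of -34.7 kcal/mol, the ethyl member one of -32.9 kcal/mol, so that the trifluoromethyl member lies 1.8 kcal/mol lower.

The trifluoromethyl member's reaction energy at ωB97M-V/def2-TZVP amounts to -37.0 kcal/mol, the ethyl member's to -35.5 kcal/mol: a difference of 1.5 kcal/mol, and the trifluoromethyl member lies lower.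

On paper, the ethyl member's reaction forwards and the trifluoromethyl member's backwards add up to an exchange, whose energy is the ethyl member's reaction energy less the trifluoromethyl member's.

As the level changes, the trifluoromethyl member's reaction energy shifts by -2.3 kcal/mol, the ethyl member's by -2.6 kcal/mol; the difference reads +1.8 kcal/mol at B3LYP-D3(BJ)/def2-SVP and +1.5 kcal/mol at ωB97M-V/def2-TZVP and so changes by 0.3 kcal/mol.

For 416 counted pairs from 385 reactions of the class, the median shift of a reaction energy is 3.1 kcal/mol in size, the median change of a difference 0.2 kcal/mol; eight in ten differences change by 0.5 kcal/mol or less; of 191 pairs with a lower member at B3LYP-D3(BJ)/def2-SVP, that member is still the lower at ωB97M-V/def2-TZVP in 168, the other one in none, and the call is too close in 23; this pair is one of the pairs counted for the class.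

Looking ahead to the next pair of this class, the difference at ωB97M-V/def2-TZVP can be put equal to the one at B3LYP-D3(BJ)/def2-SVP, a rule that is off by 0.5 kcal/mol or less eight times out of ten; of the 191 ranked pairs the ranking survives in 168; a difference changes by 0.2 kcal/mol in the median, a reaction energy on its own shifts by 3.1 kcal/mol: at least twice as much; whether either level is right in itself, these counts do not say.

This pair's own difference changes by 0.3 kcal/mol between the two settings, within the rule's 0.5 kcal/mol; and the trifluoromethyl member keeps the lower reaction energy from B3LYP-D3(BJ)/def2-SVP to ωB97M-V/def2-TZVP.

How often such an estimate holds was counted on some computed cases of the class; for further cases it may hold less often.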